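What sits on the reacting atoms of `C#C[C@H]1N[C@H:1]1[C:5]#[N:6]>>C#C[C@H]1N[C@H:1]1[N+:6]#[C-:5]`? C1 is a ring carbon with one hydrogen and a cyano group, whose carbon is C5 and whose terminal nitrogen is N6; its neighbours in the ring are a nitrogen that bears hydrogen and a carbon that bears an ethynyl group. The class of this step gathers steps that start from one molecule, drawn from two public data sets and recomputed alike, in each of which, as here, a carbon-nitrogen bond forms and a carbon-carbon bond breaks. Membership goes by the changing bonds and by which of them share an atom, not by what else the molecule bears; the largest member has 10 non-hydrogen atoms.

What is the reactant? It is an aziridine, a three-membered ring of one nitrogen and two carbons, with a substituent on each carbon: a nitrile on the one side and a terminal alkyne on the other.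

Which bonds change? C1-C5 breaks and C1-N6 forms in the same step. Both bonds share C1, and the two other atoms, C5 and N6, are the two ends of one triple bond, so the cyano group changes the end by which it is attached to the ring.

What is new in the product? It is an isocyanide: C1 now bears N6 in place of C5. N6 carries a formal positive charge and stands between C1 and C5, and C5, now terminal, carries a formal negative charge and is bonded to N6 alone.

On geometries from B3LYP-D3(BJ)/def2-SVP throughout: electronic energies in the gas phase, with barriers from the minimum at the reactant end of the path.

At M06-2X/def2-TZVP this step's barrier is 59.0 kcal/mol, at ωB97M-V/def2-TZVP 58.4 kcal/mol: a move by -0.6 kcal/mol. For that change the class's median is -0.6 kcal/mol over 297 steps computed alike; eight of ten lie between -1.4 kcal/mol and +2.3 kcal/mol; this step lies inside that span.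

A median move of -0.6 kcal/mol is less than the scatter around it: the allowance counts for more than the median; take the barrier at M06-2X/def2-TZVP of a next step computed alike and add the median of its class; the barrier at ωB97M-V/def2-TZVP should lie within 2.9 kcal/mol of that: of the steps counted, eight of ten or more bear that out. If nothing is added, this step's barrier at M06-2X/def2-TZVP is 0.6 kcal/mol off the one at ωB97M-V/def2-TZVP; adding the median gives 58.4 kcal/mol and leaves 0.0 kcal/mol: within the allowance. This step is one of the 297 steps counted.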